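`FC(F)(F)/[CH:7]=[CH:8]/[CH:5]=[CH2:1].O=C1C=C(Cl)C(=O)[CH:2]=[CH:9]1`

At the saddle point, the ring of the reacting atoms has six members: C1, C5, C8 and C7 from the chain `[CH2:1]=[CH:5]/[CH:8]=[CH:7]/C(F)(F)F`, and C9 and C2 from the chlorinated ring `O=C1[CH:9]=[CH:2]C(=O)C(Cl)=C1`. The transition state is endo.

Which atoms are these in the drawn molecules? C1 is the methylene end of the chain, and C7 carries the trifluoromethyl group at the other end. C2 and C9 are the two carbons of the ring double bond that bears no chlorine.

Which bonds change? C1-C2 forms, and C7-C9 forms. C5-C8 rises to a double bond, while C1-C5, C8-C7 and C2-C9 each drop to a single bond. In the drawn product, a new ring is fused to the chlorinated ring.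

As drawn, from left to right, this step is a Diels-Alder reaction.

The saddle point and the minima on both sides were optimised at B3LYP-D3(BJ)/def2-SVP. Three questions are open. How high is the barrier at that level? What does the whole step release or cost? And what do two other levels give as single points on those structures?

Unless something else is named, an energy here is an electronic energy at B3LYP-D3(BJ)/def2-SVP in the gas phase, and a barrier is counted from the separated molecules. The calculation finds a barrier of 7.8 kcal/mol in electronic energy above the separated molecules at B3LYP-D3(BJ)/def2-SVP in the gas phase. For the whole step, it yields a -42.1 kcal/mol reaction energy in electronic energy between the separate, relaxed molecules of the two sides at B3LYP-D3(BJ)/def2-SVP in the gas phase.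

What comes of the first single point, with another functional and another basis set? Here the computed result is a barrier of 15.2 kcal/mol in electronic energy above the separated molecules at M06-2X/def2-TZVP//B3LYP-D3(BJ)/def2-SVP in the gas phase. The two sides of the step stand at a -39.5 kcal/mol reaction energy in electronic energy between the separate, relaxed molecules of the two sides at M06-2X/def2-TZVP//B3LYP-D3(BJ)/def2-SVP in the gas phase. In electronic energy in the gas phase, the change from B3LYP-D3(BJ)/def2-SVP to M06-2X/def2-TZVP//B3LYP-D3(BJ)/def2-SVP raises the barrier, counted from the separated molecules, by 7.4 kcal/mol.

And the second single point, which keeps the basis set of the optimisation and changes the functional? The computed result for the saddle point is a barrier of 5.8 kcal/mol in electronic energy above the separated molecules at PBE0-D3(BJ)/def2-SVP//B3LYP-D3(BJ)/def2-SVP in the gas phase. For the two sides, the calculation yields a -52.3 kcal/mol reaction energy in electronic energy between the separate, relaxed molecules of the two sides at PBE0-D3(BJ)/def2-SVP//B3LYP-D3(BJ)/def2-SVP in the gas phase. In electronic energy in the gas phase, the change from B3LYP-D3(BJ)/def2-SVP to PBE0-D3(BJ)/def2-SVP//B3LYP-D3(BJ)/def2-SVP lowers the barrier, counted from the separated molecules, by 2.0 kcal/mol.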